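`CO[C:8]([O:2][C@H:1](C(N)=O)[CH:5]=[CH2:9])=[CH2:4]`

At the saddle point of this step the reacting atoms C1, O2, C8, C4, C9 and C5 form a ring of six atoms, in the shape of a boat; the reaction as drawn is `CO[C:8]([O:2][C@H:1](C(N)=O)[CH:5]=[CH2:9])=[CH2:4]>>CO[C:8](=[O:2])[CH2:4][CH2:9]/[CH:5]=[CH:1]/C(N)=O`. As drawn, from left to right, this step is a Claisen-type [3,3]-sigmatropic rearrangement of an allyl vinyl or allyl aryl ether, sulfide or amine. The reactant carries two terminal methylene groups. C4 is one of them, doubly bonded to C8, and C8 also bears a methoxy group and O2. O2 leads to the stereocentre C1, which bears one hydrogen, a primary amide group and the vinyl group C5-C9, whose methylene end is C9. In the step, the new bond C4-C9 forms between the two methylene ends and O2-C1 breaks. C8-O2 rises to a double bond and C4-C8 drops to a single bond, and C8 is now the carbonyl carbon of a methyl ester. C5-C9 drops to a single bond and C1-C5 rises to a double bond, drawn trans. C1 is now an alkene carbon bearing its hydrogen and the amide group, and C4 and C9 are neighbouring methylene groups of an open chain. B3LYP-D3(BJ)/def2-SVP, gas phase, for energies, geometries and harmonic frequencies alike; in this class one molecule passes through the saddle point, and both barriers count from the reactant at its lowest located minimum. At absolute zero the vibrations still hold energy, the zero-point energy; its change up to the saddle point corrects the electronic barrier. In electronic energy the barrier is 19.8 kcal/mol, with zero-point energy 18.6 kcal/mol: this step's correction comes to -1.2 kcal/mol. 2,211 of this class's steps give a median correction of -1.4 kcal/mol; their middle four fifths span -1.8 kcal/mol to -0.9 kcal/mol; the step told here lies inside that range. A margin of 0.5 kcal/mol around the electronic barrier less 1.4 kcal/mol took in at least four in five of these steps: keep it for a further step. Checked on this step itself: 18.4 kcal/mol from the rule, 18.6 kcal/mol from the calculation, a distance of 0.2 kcal/mol, inside the margin.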